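Which bonds have to be made and which broken in `O=[C:9]=[CH:2]Br.CC(C)OC[CH:8]=[O:7]>>CC(C)OC[C@H:8]1[C@H:2](Br)[C:9](=O)[O:7]1`?

The step drawn here, read from left to right, is a [2+2] cycloaddition of a ketene with a carbonyl compound to a beta-lactone.

Two new bonds are needed: C2-C8 forms, and C9-O7 forms. No bond breaks. C2-C9, the carbon-carbon double bond of the ketene, drops to a single bond. C8-O7, the carbonyl bond of the aldehyde, drops to a single bond as well.

Which molecule carries C2 and C9? It is the ketene `O=[C:9]=[CH:2]Br`. C9 is double-bonded to C2 and to an oxygen, and it bears no hydrogen. C2 is the terminal carbon of the ketene, and it bears one bromine and one hydrogen. The oxygen on C9 has no label, and it is double-bonded to C9 in the product as drawn too.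

Which molecule carries C8 and O7? It is the aldehyde `CC(C)OC[CH:8]=[O:7]`. C8 is the carbonyl carbon, double-bonded to O7, and it bears one hydrogen and a methylene group. That methylene group links C8 to an ether oxygen, and the ether oxygen carries an isopropyl group. Every bond of this ether chain stands unchanged in the drawings.

What is new in the product `CC(C)OC[C@@H:8]1[O:7][C:9](=O)[C@H:2]1Br`? A four-membered ring is new, made of C2, C8, O7 and C9, with O7 as its one oxygen. C9 now bears O7, C2 and the carbonyl oxygen. C2 bears C8, C9, the bromine and a hydrogen. C8 bears O7, C2, a hydrogen and the methylene group of the ether chain. C2 and C8 are both drawn as stereocentres.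

Gas phase, electronic energies, barriers from the separated molecules; the geometries come from B3LYP-D3(BJ)/def2-SVP.

12.7 kcal/mol at B3LYP-D3(BJ)/def2-SVP, 15.1 kcal/mol at B3LYP-D3(BJ)/def2-TZVP: this step's barrier moves by +2.4 kcal/mol between the two.

Eight of ten of the 357 steps of its class computed alike show a move between +2.2 kcal/mol and +4.1 kcal/mol, with a median of +3.0 kcal/mol: this step lies inside that span.

For a next step of this class computed alike: add the class's median to the barrier at B3LYP-D3(BJ)/def2-SVP and allow for 1.1 kcal/mol: so near the sum came to the barrier at B3LYP-D3(BJ)/def2-TZVP in eight of ten or more of these steps.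

Held against this step: the sum, 15.7 kcal/mol, lies 0.6 kcal/mol from the barrier at B3LYP-D3(BJ)/def2-TZVP, 15.1 kcal/mol: inside the allowance.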